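A: In `O=[C:1]=[CH:6]Cl.O=[C:5]=[CH:9]Cl>>O=[C:1]1[C@@H:6](Cl)[C:5](=O)[C@@H:9]1Cl`, which bonds have to be made and broken, and what stands on each side?

B: Two new bonds have to be made, C6-C5 and C1-C9, and each joins the carbonyl carbon of one molecule to the chlorine-bearing carbon of the other. As drawn, from left to right, this step is a [2+2] cycloaddition of two ketenes to a cyclobutane-1,3-dione. On the left stand two copies of one molecule, `O=C=CCl`, a ketene whose terminal carbon bears one chlorine and one hydrogen. In one copy, C1 carries the oxygen and is double-bonded to C6. In the other, C5 carries the oxygen and is double-bonded to C9. On the right stands a single molecule, `O=[C:5]1[C@H:6](Cl)[C:1](=O)[C@H:9]1Cl`, with a four-membered ring made of C1, C6, C5 and C9. No pair of bonded atoms is separated. C6-C1 drops to a single bond, and C9-C5 drops to a single bond. C6 and C9 are stereocentres in the product as drawn. Everything here is at B3LYP-D3(BJ)/def2-SVP in the gas phase, the geometries and harmonic frequencies too; the class is one in which two molecules become one; a reaction energy here is the product side's energy less the reactant side's, taken between the separate, relaxed molecules of the two sides. For this step the calculation gives a reaction energy of -33.0 kcal/mol in electronic energy and of -29.7 kcal/mol with zero-point energy: its correction is +3.3 kcal/mol. Zero-point energy is what vibrations hold even at absolute zero; one molecule made from two has more vibrations than the two had together. Leaving the class aside and counting all 22,029 computed steps in which two molecules become one, none larger than 28 non-hydrogen atoms, the corrections centre on a median of +4.5 kcal/mol, with four in five between +3.4 kcal/mol and +5.6 kcal/mol; for a step whose class is not counted, that gives: electronic reaction energy plus 4.5 kcal/mol, margin 1.1 kcal/mol. That margin comes from the classes counted, most of them cycloadditions, and holds less often outside them. Within the class, over 52 counted steps, the correction has its median at +3.4 kcal/mol; +3.2 kcal/mol to +3.7 kcal/mol holds four of five; this step's own correction lies inside that range. Knowing the class sharpens the estimate: add 3.4 kcal/mol to the electronic reaction energy of a further step to reach the one with zero-point energy, margin 0.3 kcal/mol, as far as that range reaches from the median; it is the correction's spread that the margin measures: how accurate the reaction energy is at this level is another matter. For this step the count of molecules alone leads to -28.5 kcal/mol, the calculation to -29.7 kcal/mol: a gap of 1.2 kcal/mol, outside the count's margin of 1.1 kcal/mol. By the class's rule the estimate is -33.0 kcal/mol plus 3.4 kcal/mol, or -29.6 kcal/mol: a gap of 0.1 kcal/mol to the computed -29.7 kcal/mol, inside that rule's margin of 0.3 kcal/mol; here the class's rule comes nearer.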